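`CO[C:5]([CH+]/[CH:4]=[CH:9]/F)=[CH2:3]`

Fluorine sits on C9, one end of the C4-C9 double bond. C3 is a methylene end, and its neighbour C5 carries a methoxy group. Between C5 and C4 stands one unlabelled carbon, which bears the formal positive charge. The reaction as drawn is `CO[C:5]([CH+]/[CH:4]=[CH:9]/F)=[CH2:3]>>CO[C+:5]1C=[CH:4][C@H:9](F)[CH2:3]1`.

The step drawn here, read from left to right, is a 4 pi electrocyclic ring closure of a pentadienyl cation.

C3 and C9 are the two ends of the five-carbon chain, and C3-C9 is the new bond. C3-C5 drops to a single bond, C4-C9 drops to a single bond, and the bond between C4 and the unlabelled carbon rises to a double bond. The drawn product holds a five-membered ring, with the formal charge on C5, beside the methoxy group. C9 now carries fluorine and hydrogen and is a stereocentre.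

How high is the pass between the open cation and this ring? Does that height change with the kind of energy quoted for one and the same saddle point? And how far down does the step lead?

Unless something else is named, an energy here is an electronic energy at ωB97M-V/def2-TZVP on geometries from B3LYP-D3(BJ)/def2-SVP in the gas phase, and a barrier is counted from the reactant at its lowest located minimum. From the open cation to the saddle point, the calculation gives an 8.9 kcal/mol barrier in electronic energy above the reactant at its lowest located minimum at ωB97M-V/def2-TZVP//B3LYP-D3(BJ)/def2-SVP in the gas phase.

What does zero-point energy do to this figure? The closure carries an 8.5 kcal/mol barrier in electronic energy with zero-point energy above the reactant at its lowest located minimum at ωB97M-V/def2-TZVP//B3LYP-D3(BJ)/def2-SVP in the gas phase. Going from electronic energy to electronic energy with zero-point energy at B3LYP-D3(BJ)/def2-SVP in the gas phase moves the barrier, counted from the reactant at its lowest located minimum, by 0.4 kcal/mol, which counts as about the same.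

Where does enthalpy place the same saddle point? Enthalpy assigns the closure a 7.8 kcal/mol barrier in enthalpy above the reactant at its lowest located minimum at ωB97M-V/def2-TZVP//B3LYP-D3(BJ)/def2-SVP in the gas phase.

Free energy is the next kind, first with all modes harmonic. Here the closure shows a 9.5 kcal/mol barrier in free energy (harmonic, 1 atm) above the reactant at its lowest located minimum at ωB97M-V/def2-TZVP//B3LYP-D3(BJ)/def2-SVP in the gas phase. Going from electronic energy to free energy (harmonic, 1 atm) at B3LYP-D3(BJ)/def2-SVP in the gas phase moves the barrier, counted from the reactant at its lowest located minimum, by 0.6 kcal/mol, which counts as about the same.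

How much hangs on the treatment of the low modes? Under the Grimme treatment, the closure has a 9.4 kcal/mol barrier in free energy (low modes after Grimme, 1 atm) above the reactant at its lowest located minimum at ωB97M-V/def2-TZVP//B3LYP-D3(BJ)/def2-SVP in the gas phase. Going from electronic energy to free energy (low modes after Grimme, 1 atm) at B3LYP-D3(BJ)/def2-SVP in the gas phase moves the barrier, counted from the reactant at its lowest located minimum, by 0.5 kcal/mol, which counts as about the same.

One choice remains, the standard state. The standard state of a free energy for a dissolved species is the fixed reference concentration at which that species is counted. Referred to such a concentration, the closure has a 9.5 kcal/mol barrier in free energy (harmonic, 1 M) above the reactant at its lowest located minimum at ωB97M-V/def2-TZVP//B3LYP-D3(BJ)/def2-SVP in the gas phase. With the low modes after Grimme, the same reference brings a 9.4 kcal/mol barrier in free energy (low modes after Grimme, 1 M) above the reactant at its lowest located minimum at ωB97M-V/def2-TZVP//B3LYP-D3(BJ)/def2-SVP in the gas phase.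

Where does the step lead, once the ring has closed? The step has a reaction energy of -33.6 kcal/mol in electronic energy between the minima at the two ends of the path at B3LYP-D3(BJ)/def2-SVP in the gas phase. The closure shows a reaction energy of -40.1 kcal/mol in electronic energy between the minima at the two ends of the path at ωB97M-V/def2-TZVP//B3LYP-D3(BJ)/def2-SVP in the gas phase.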